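I begin with what the forecaster had in front of it. It saw the structures, the bonds that change, the level and the medium. It saw no number of the calculation. I take the same drawing: `[CH2:2]=[NH+:7][CH2-:9].C[C:5](C)=[CH:6]OC(F)(F)F>>C[C:5]1(C)[CH2:2][NH:7][CH2:9][C@H:6]1OC(F)(F)F`.

As drawn, from left to right, this step is a 1,3-dipolar cycloaddition of an azomethine ylide to an alkene.

Partner A is `[CH2:2]=[NH+:7][CH2-:9]`, which bears C2, N7 and C9, and partner B is `C[C:5](C)=[CH:6]OC(F)(F)F`, which bears C5 and C6.

I read partner A along its chain. C2 is doubly bonded to N7, N7 carries the formal positive charge, and C9 carries the formal negative charge. I read partner B next. C5 bears two methyl groups, C6 bears one hydrogen and the trifluoromethoxy group, and a double bond joins them. Two bonds form: C2-C5 and C9-C6. C2-N7 drops to a single bond. C5-C6 drops to a single bond. The product is a ring of five atoms: C2, N7, C9, C6 and C5. That settles the connectivity.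

The forecaster reasoned that an unsubstituted ylide would be a very reactive dipole. It reasoned that the intrinsic barrier should be low. The forecaster expected the two methyl groups on C5 to push that barrier up somewhat. It expected a mild electronic mismatch to add to it. The forecaster reasoned that the inductive pull of the trifluoromethoxy group would make C6 the carbon readiest to accept electron density from the ylide. The C9-C6 bond should therefore be the shorter of the two new bonds at the transition state. The C2-C5 bond should be stretched further by the two methyl groups on C5. The forecaster expected an early transition state from a very reactive dipole and a strongly exothermic ring closure.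

Now the calculation. I go to the transition state and ask where the two new bonds stand. This transition state is exo, and the reacting atoms form a ring of five atoms. I find C2-C5 at 2.43 Å at the transition state. On that distance, the forecast of 2.48 Å for C2-C5 was 0.05 Å too long, which counts as a hit. Across the ring I find C9-C6 at 2.50 Å. The forecast of 2.20 Å for C9-C6 was 0.30 Å too short. C2-C5 at the transition state, 2.43 Å, is shorter than C9-C6, 2.50 Å. For scale, I go to the product. There I find C2-C5 at 1.56 Å at the product end of the path and C9-C6 at 1.54 Å.

I want a second measure now. For this step, bond orders are Wiberg bond orders in the IAO basis and charges are IAO charges, at B3LYP-D3(BJ)/def2-SVP. I read C2-C5 with a bond order of 0.25 at the transition state and C9-C6 with a bond order of 0.24. Inside the partners I read C2-N7 with a bond order of 1.33, C5-C6 with a bond order of 1.60 and N7-C9 with a bond order of 1.36. C2-C5 stands at 25% of its change in bond order, and C9-C6 stands at 23% of its change in bond order. On average the two forming bonds stand at 24% of their change in bond order. On the look of the saddle point, the blind forecast that the transition state would be early holds: this is an early transition state. At the transition state, C2-C5 and C9-C6 are about equally far along. The path has a single stage.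

Which way does charge flow? Partner A has given up 0.14 e of charge at the transition state, and partner B has taken up 0.14 e of charge at the transition state.

Energies come next, and I fix their terms. Energies are given in electronic energy with zero-point energy at PBE0-D3(BJ)/def2-TZVP//B3LYP-D3(BJ)/def2-SVP in the gas phase and a barrier is counted from the separated molecules, unless something else is named. I start with the frontier orbitals. I set the HOMO of partner A at -4.3 eV at B3LYP-D3(BJ)/def2-SVP beside the LUMO of partner B at 0.2 eV at B3LYP-D3(BJ)/def2-SVP. The gap from the HOMO of partner A to the LUMO of partner B at B3LYP-D3(BJ)/def2-SVP, 4.5 eV, is smaller than the gap from the HOMO of partner B to the LUMO of partner A at B3LYP-D3(BJ)/def2-SVP, 6.9 eV.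

Bending the partners into shape has a price. The electronic distortion energy of partner B at B3LYP-D3(BJ)/def2-SVP in the gas phase, 7.7 kcal/mol, is larger than that of partner A, 5.8 kcal/mol. Against that price stands an electronic interaction energy of -13.8 kcal/mol between the two distorted partners at the transition state at B3LYP-D3(BJ)/def2-SVP in the gas phase.

The ring closure as a whole comes with a reaction energy of -63.2 kcal/mol between the separate, relaxed molecules of the two sides, in electronic energy with zero-point energy at PBE0-D3(BJ)/def2-TZVP//B3LYP-D3(BJ)/def2-SVP in the gas phase.

How high is the climb? For the climb to the saddle point, the calculation gives a barrier of 3.2 kcal/mol above the separated molecules, in electronic energy with zero-point energy at PBE0-D3(BJ)/def2-TZVP//B3LYP-D3(BJ)/def2-SVP in the gas phase. The blind forecast of 9.0 kcal/mol for the barrier in electronic energy with zero-point energy above the separated molecules at PBE0-D3(BJ)/def2-TZVP//B3LYP-D3(BJ)/def2-SVP in the gas phase was 5.8 kcal/mol too high.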